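`[c:8]1([c:1](-[c:7]2[n:4]([C@@H:3]3[O:11][C@H](CO)[C@H]([C@H:9]3O)O)c3ccccc3[n:5]2)[c:10]([CH3:6])c2c(o1)cccc2)=[O:2]`

A furanose ring, a benzimidazole and a coumarin make up this structure, and they are strung in a line. The sugar carbon C3, bonded to the ring oxygen O11, holds the benzimidazole through N4, while C7, the imidazole carbon lying between N4 and N5, carries the coumarin at C1. The molecule is `[c:8]1([c:1](-[c:7]2[n:4]([C@@H:3]3[O:11][C@H](CO)[C@H]([C@H:9]3O)O)c3ccccc3[n:5]2)[c:10]([CH3:6])c2c(o1)cccc2)=[O:2]`. The source of both energies and geometries is the neural network potential OrbMol v2. The benzimidazole consists of a benzene ring fused to the imidazole, and the coumarin consists of a benzene ring fused to a lactone, in which C8 joins the ring oxygen. The single bond C1-C7 links these two aromatic systems, and the coumarin turns on it against the benzimidazole. What happens here is a biaryl-type turn through the plane. Of the four atoms beside the axis, C10 bears a methyl group, C8 bears a carbonyl oxygen, N4 bears a branched alkyl carbon and N5 is bare. That alkyl carbon is C3, which belongs to the sugar, and its ring neighbour holds a hydroxyl group together with H9. The methyl group on C10 holds H6.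

The drawing leaves several matters open. Which way round does the coumarin travel, and which atoms meet on the way? How far does the ring system turn, and does the sugar stay still while it does? What does the passage cost, and where does the step finish?

Going through the plane brings C10 past N5 and C8 past N4. The passage with C10 facing N4 was not computed. Where C10 passes N5, the nearest approach is H6···N5 at 2.30 Å; where C8 passes N4, the nearest approach is O2···H9 at 2.34 Å. The twist of one ring against the other goes from about 60° in the form it leaves to 16° at the saddle point and to about 80° in the form it reaches. The dihedral angle C10-C1-C7-N4 measures 163° at the transition state. In the form it leaves C1-C7 is 1.48 Å, at the transition state 1.49 Å, in the form it reaches 1.48 Å. The potential imitates ωB97M-V/def2-TZVPD. The angle C1-C7-N5 passes from 123° through 116° in the transition structure to 124°. N4-C3 turns as well on the way: the torsion angle C7-N4-C3-O11 measures 44° at the transition state.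

Gas-phase electronic energy is meant, measured from the starting form, unless noted. The step requires a climb of 18.2 kcal/mol in electronic energy to the saddle point, with a barrier of 19.7 kcal/mol in free energy at 298 K, low modes after Grimme once the vibrations enter. The path began from a single initial conformer. From the far side, the coumarin faces a return barrier of 16.0 kcal/mol in electronic energy. The step ends 2.2 kcal/mol above its start in electronic energy, and the free energy of the step at 298 K comes to 1.7 kcal/mol.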